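Notes to self. The drawn reaction: `CCCCSc1c[c:2]c(nn1)N(C[CH:3]=[CH2:8])C(=O)NC(=O)c1c(cccc1F)F>>[c:2]12c(nnc(SCCCC)c2)N(C[CH:3][CH2:8]1)C(NC(=O)c1c(F)cccc1F)=O`. Look at the left side. C2 is the radical carbon of a ring with two adjacent nitrogens. One neighbour of C2 is a ring carbon with a hydrogen, and the other is the ring carbon that bears the urea nitrogen. That nitrogen also carries the allyl group. In that group C3 sits next to the methylene on nitrogen and is double-bonded to C8, an unsubstituted methylene end. The far side of the urea holds a difluorobenzoyl group.

The drawing asks for one new bond: C8-C2 forms. C8-C3 turns into a single bond, and in the product the unpaired electron sits on C3. The reaction is a six-membered ring closure by an aryl radical onto an allyl group.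

The forecaster reasoned that an in-plane radical orbital with no delocalization would be very reactive. It expected a strongly exothermic step with an early transition state and a long forming bond. The forecaster thought the short tether would add to the intrinsic barrier. It argued that the allyl group would have to rotate and the acyl urea would have to twist. The forecaster concluded that the barrier should lie somewhat above that of the intermolecular case. It expected the ring constraint to tighten the forming bond slightly.

Now the geometry. The calculation gives a C8-C2 length of 2.31 Å at the saddle beside C8-C3 measuring 1.34 Å in the transition state. The guess of 2.30 Å for C8-C2 came out 0.01 Å too short. For comparison, the double bond shows C8-C3 at 1.32 Å at the start of the path. The product side shows C8-C3 of length 1.48 Å at the end of the path and a C8-C2 distance of 1.50 Å at the product end of the path.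

On to the energies. A neural network potential named OrbMol v2 yielded geometries and energies. Values are gas-phase electronic energy, measured from the minimum at the start of the path. The climb comes out as a 6.8 kcal/mol barrier. The blind guess of 8.0 kcal/mol for the barrier ended up 1.2 kcal/mol too high. For the overall balance, the computation shows a reaction energy of -37.6 kcal/mol between the two end minima. The path began from one starting conformer. The potential imitates ωB97M-V with def2-TZVPD.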